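The reactant side as drawn is one open chain: a tetrasubstituted alkene that carries an amino group on each alkene carbon, a methyl group at one end and, at the other end, a methylene group that holds an aldehyde.
`C/[C:4](N)=[C:3](\N)[CH2:5][CH:7]=O>>C[C@@:4](N)([CH:7]=O)[C:3](N)=[CH2:5]`
In the drawn step the formyl group leaves the methylene carbon and lands on the methyl-bearing alkene carbon: C4-C7 forms and C5-C7 breaks, through a ring of four reacting atoms at the transition state.

Reactant end of the path, transition state, product end: in that order, the labelled atoms' IAO charges, at B3LYP-D3(BJ)/def2-SVP, in e: C7 0.26, 0.20, 0.27; C5 -0.30, -0.37, -0.40; C3 0.02, 0.22, 0.11; C4 0.08, 0.05, 0.09. C3 is the alkene carbon that bears an amino group and sits between the methylene carbon C5 and the other alkene carbon C4; C3 is more positive at the transition state than at either end of the path: by 0.20 e than at the reactant end, by 0.11 e than at the product end.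

The Wiberg bond orders (IAO basis, at B3LYP-D3(BJ)/def2-SVP) of the bonds that change, again at the reactant end of the path, the transition state and the product end: C4-C7 0.03, 0.60, 0.93; C5-C7 0.99, 0.62, 0.03; C5-C3 0.97, 1.17, 1.79; C3-C4 1.64, 1.07, 0.93. C7 is the carbonyl carbon of the migrating aldehyde, and both of its changing bonds run to carbon atoms next to C3; among the bonds that form or break the one furthest along at the transition state is C4-C7, which forms, at 64% of its change in bond order; the one least far along is C5-C7, which breaks, at 38%. A synchronicity of 1 would mean that the bonds that form or break (C4-C7 and C5-C7) have all gone through the same share of their change in bond order at the transition state; it is 0.75, and the bonds that only change their order are not counted in it. In the mode that belongs to the single imaginary frequency of 688i cm-1 at the transition state, C5-C7 has the largest share of the stretching of the two forming and breaking bonds: 55%. Reactant end of the path, transition state, product end: in that order, the sum of the Wiberg orders of the changing bonds that end at one atom: C3 (C5-C3 and C3-C4): 2.61, 2.24, 2.72, the transition state's the lowest of the three. Where a labelled carbon or hydrogen atom with two or more changing bonds is more positive at the transition state than at either end of the path, the sum of these bonds' orders is lowest at the transition state, by 0.10 or more against both ends, in 84 of every 100 such atoms in the steps computed for this set as this one was, neither lowest nor highest by that much in 15, and highest in 1; C3 belongs to the 84 with the lowest sum at the transition state. For the passage of the formyl group from the methylene carbon to the quaternary carbon of the product, the calculation gives a 47.1 kcal/mol barrier in electronic energy above the minimum at the reactant end of the path at ωB97M-V/def2-TZVP//B3LYP-D3(BJ)/def2-SVP in the gas phase.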